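`CS[C@@H:9]([CH2:7][CH:3]=[CH2:6])[CH:8]=[CH2:2]`

Six carbon atoms carry every change in this step: C9, C8, C2, C6, C3 and C7. In the reactant `CS[C@@H:9]([CH2:7][CH:3]=[CH2:6])[CH:8]=[CH2:2]`, C9 bears the methylthio group and is joined on one side to the vinyl group C8, C2 and on the other to the allyl chain C7, C3, C6. The two methylene ends C2 and C6 are unbonded in the reactant.

Which bonds must change to reach `CS/[CH:9]=[CH:8]\[CH2:2][CH2:6][CH:3]=[CH2:7]`? C6-C2 forms and C7-C9 breaks. C9-C8 rises to a double bond and C3-C7 rises to a double bond. C8-C2 drops to a single bond and C6-C3 drops to a single bond. The sulfur substituent, which stood on a saturated carbon, ends on a double-bond carbon.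

What shape does the saddle point take? The six reacting atoms form a ring there, and that ring is a chair. The saddle point and the minima on both sides were optimised at B3LYP-D3(BJ)/def2-SVP in the gas phase; every other level is a single point on those structures.

How high is the climb at the level of the geometries? As a convention, energies are given in electronic energy at B3LYP-D3(BJ)/def2-SVP in the gas phase, unless something else is named, and a barrier is counted from the reactant at its lowest located minimum. The calculation gives a barrier of 32.7 kcal/mol in electronic energy above the reactant at its lowest located minimum at B3LYP-D3(BJ)/def2-SVP in the gas phase. For the change from reactant to product it gives a reaction energy of -1.8 kcal/mol in electronic energy between the separate, relaxed molecules of the two sides at B3LYP-D3(BJ)/def2-SVP in the gas phase.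

What comes out with the same functional and basis set when the dispersion correction is left off? The calculation gives a barrier of 35.5 kcal/mol in electronic energy above the reactant at its lowest located minimum at B3LYP/def2-SVP//B3LYP-D3(BJ)/def2-SVP in the gas phase, and going from B3LYP-D3(BJ)/def2-SVP to B3LYP/def2-SVP//B3LYP-D3(BJ)/def2-SVP, in electronic energy in the gas phase, raises the barrier, counted from the reactant at its lowest located minimum, by 2.9 kcal/mol. Beside it stands a reaction energy of -2.6 kcal/mol in electronic energy between the separate, relaxed molecules of the two sides at B3LYP/def2-SVP//B3LYP-D3(BJ)/def2-SVP in the gas phase.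

What does the other basis set give, with the correction kept? The calculation gives a barrier of 33.0 kcal/mol in electronic energy above the reactant at its lowest located minimum at B3LYP-D3(BJ)/def2-TZVP//B3LYP-D3(BJ)/def2-SVP in the gas phase, and going from B3LYP-D3(BJ)/def2-SVP to B3LYP-D3(BJ)/def2-TZVP//B3LYP-D3(BJ)/def2-SVP, in electronic energy in the gas phase, moves the barrier, counted from the reactant at its lowest located minimum, by 0.3 kcal/mol, which counts as about the same. Beside it stands a reaction energy of -1.5 kcal/mol in electronic energy between the separate, relaxed molecules of the two sides at B3LYP-D3(BJ)/def2-TZVP//B3LYP-D3(BJ)/def2-SVP in the gas phase.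

What does the other functional give? The calculation gives a barrier of 36.4 kcal/mol in electronic energy above the reactant at its lowest located minimum at M06-2X/6-311+G(d,p)//B3LYP-D3(BJ)/def2-SVP in the gas phase and a reaction energy of -0.2 kcal/mol in electronic energy between the separate, relaxed molecules of the two sides at M06-2X/6-311+G(d,p)//B3LYP-D3(BJ)/def2-SVP in the gas phase. As for the barrier's shift, going from B3LYP-D3(BJ)/def2-SVP to M06-2X/6-311+G(d,p)//B3LYP-D3(BJ)/def2-SVP, in electronic energy in the gas phase, raises the barrier, counted from the reactant at its lowest located minimum, by 3.8 kcal/mol.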